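A: The forecaster could see the two structures, the bonds that change and the question asked. It could see no computed number.

B: Show me the step.

A: As drawn: `C(C[C@H]1[C@H]2[C@@H]3[C@@H]4[C@H]([CH:4]=[CH:8][CH:9][C@@H]4C=C[C@H]13)C2)/C=C/Cc1ccc(O)cc1.c1cccc(S(=O)(=O)[CH:5]=[CH2:6])c1>>C1[C@H]2[C@@H]3[C@@H](C[C@H]4[CH:4]=[CH:8][C@H:9]([C@@H]([C@@H]43)C=1)[CH2:6][CH:5]S(=O)(c1ccccc1)=O)[C@@H]2CC/C=C/Cc1ccc(cc1)O`

A: The drawing shows an addition of a carbon radical to an alkene that bears an acceptor group.

B: Which bonds are in play?

A: C9 of the substrate bonds to C6 of the phenyl vinyl sulfone, so C9-C6 forms. C6-C5 becomes a single bond. C5 carries the sulfonyl group and, in the product, the radical centre.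

B: What did the forecaster make of the substrate?

A: The forecaster pictured an allyl radical spread over C4, C8 and C9 within a rigid cage. It reasoned that attack at the unsubstituted C6 should be unhindered. The forecaster thought the sulfonyl group made the alkene electron-poor. It expected a fairly nucleophilic radical to gain polar assistance there.

B: And what stood against the attack?

A: The forecaster argued that forming the bond would sacrifice the allylic delocalisation. It reasoned that an alpha-sulfonyl radical should repay only a small part of that. The forecaster assumed that a secondary centre on a rigid cage would restrict the approach. It also expected some attraction between the partners to be lost at the geometry needed for attack.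

B: Did that give it a figure?

A: The forecaster concluded that these factors should balance in a single figure for the barrier.

B: And the forming bond?

A: The forecaster reasoned that the stabilised radical should keep C9-C6 from being especially early at the transition state. It guessed a length for that bond on those terms.

B: Then the calculation. What lies behind its numbers?

A: The coordinates and energies were produced by OrbMol v2, a neural network potential. Numbers mean gas-phase electronic energy, measured from the partners' complex.

B: How high is the climb?

A: The calculation arrives at a barrier that comes to 13.3 kcal/mol. The blind guess of 13.0 kcal/mol for the barrier ended up 0.3 kcal/mol too low. The barrier counts from one arrangement and conformer of the partners, and a lower one is not ruled out.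

B: And the balance of the whole step?

A: The reaction has a -10.1 kcal/mol reaction energy between the two end minima.

B: What do the bonds beside the new one look like?

A: On the sulfone side stand C6-C5 at 1.32 Å at the reactant end of the path, C6-C5 at 1.36 Å at the saddle and C6-C5 at 1.48 Å at the product end of the path.

B: On the substrate side?

A: Next to the attacking carbon the computed structures have C8-C9 at 1.38 Å at the path's reactant end, C8-C9 at 1.44 Å at the saddle point and C8-C9 at 1.51 Å in the path's last minimum. One bond further out they have a C4-C8 separation of 1.39 Å at the path's reactant end, C4-C8 at 1.34 Å in the transition state and C4-C8 at 1.33 Å at the end of the path.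

B: And the new bond itself?

A: It comes out as C9-C6 at 1.55 Å at the end of the path, against C9-C6 at 2.15 Å in the transition state. The guess of 2.25 Å for C9-C6 ended up 0.10 Å too long. The potential stands in for ωB97M-V with def2-TZVPD. The drawing leaves out a hydrogen bond from a hydroxyl hydrogen of the substrate to a sulfonyl oxygen of the phenyl vinyl sulfone, present at all three points.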